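The forecaster saw the structures, the bonds that change, the level, the medium and what was asked. It saw no number of the calculation.

The step as drawn: `COC(OC)[C:8]([CH2:3][O:7][C:4](OC)=[CH2:2])=[CH2:5]>>COC(OC)[C:8](=[CH2:3])[CH2:5][CH2:2][C:4](OC)=[O:7]`

The step drawn here, read from left to right, is a Claisen-type [3,3]-sigmatropic rearrangement of an allyl vinyl or allyl aryl ether, sulfide or amine.

Going through the left side atom by atom: C2 is a methylene end, double-bonded to C4. C4 carries a methoxy group and O7. O7 is joined to C3, a methylene carbon, and C3 is joined to C8. C8 carries the dimethoxymethyl group and is double-bonded to the second methylene end, C5. A chain of six atoms therefore runs C2, C4, O7, C3, C8, C5, and its two ends are the atoms that meet. C2-C5 forms and O7-C3 breaks. In the same step C4-O7 rises to a double bond and C3-C8 rises to a double bond, while C2-C4 and C8-C5 drop to single bonds. On the right, C4 has become the carbon of an ester group, C3 is a methylene end double-bonded to C8, and the dimethoxymethyl group is still on C8.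

From these structures the forecaster reasoned that the methoxy group on C4 would donate into the developing carbonyl. It reasoned that this donor would stabilise partial positive character at C4 during the stretching of the carbon-oxygen bond. The forecaster expected only a small effect from the dimethoxymethyl group on C8. The forecaster concluded that the barrier should lie below that of the parent system. The forecaster expected C2-C5 to be long at the transition state, since the donor on C4 should make the process somewhat dissociative. It expected O7-C3 to be clearly stretched past a normal carbon-oxygen single bond. The forecaster judged that both bonds would have changed to a comparable degree and that the transition state would sit centrally between reactant and product.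

Now the calculation. What follows is enthalpy at ωB97M-V/def2-TZVP on geometries from B3LYP-D3(BJ)/def2-SVP in the gas phase, with each barrier counted from the reactant at its lowest located minimum, wherever nothing else is named.

Does a continuum medium move the barrier? The barrier, counted from the reactant at its lowest located minimum, moves by 0.5 kcal/mol on the way from the gas phase into the SMD (solvation model based on density) continuum model of acetonitrile, at B3LYP-D3(BJ)/def2-SVP, in electronic energy: the two values count as about the same. The barrier, counted from the reactant at its lowest located minimum, moves by 0.0 kcal/mol on the way from the gas phase into the SMD (solvation model based on density) continuum model of toluene, at B3LYP-D3(BJ)/def2-SVP, in electronic energy: the two values count as about the same.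

Then the barrier itself, level by level. On the geometries optimised at B3LYP-D3(BJ)/def2-SVP, the saddle point's and those of the minima on both sides, the barrier in enthalpy above the reactant at its lowest located minimum in the gas phase comes to 17.8 kcal/mol at B3LYP-D3(BJ)/def2-SVP, 15.4 kcal/mol at B3LYP-D3(BJ)/6-31G(d), 20.2 kcal/mol at PBE0-D3(BJ)/def2-TZVP, 23.2 kcal/mol at ωB97X-D/def2-TZVP and 23.0 kcal/mol at ωB97M-V/def2-TZVP. The blind forecast of 24.0 kcal/mol for the barrier in enthalpy above the reactant at its lowest located minimum at ωB97M-V/def2-TZVP//B3LYP-D3(BJ)/def2-SVP in the gas phase turned out 1.0 kcal/mol too high, which counts as a hit.

Over the whole step the energy balance is a reaction energy that comes to -36.4 kcal/mol between the reactant and the product, each at its lowest located minimum, in enthalpy at ωB97M-V/def2-TZVP//B3LYP-D3(BJ)/def2-SVP in the gas phase.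

What does the path look like? The path runs in one stage. The saddle point has a single imaginary frequency of 507i cm-1, and its six reacting atoms lie in a chair. C2-C5 makes up 30% of the stretching of the two forming and breaking bonds in the imaginary mode, and O7-C3 makes up 70% of the stretching of the two forming and breaking bonds in the imaginary mode.

For the forming bond the calculation has C2-C5 at 1.54 Å at the product end of the path against C2-C5 at 2.43 Å at the transition state. The forecast of 2.25 Å for C2-C5 turned out 0.18 Å too short.

For the breaking bond the optimised structures give O7-C3 at 1.45 Å at the reactant end of the path against O7-C3 at 1.83 Å at the transition state. The forecast of 1.95 Å for O7-C3 turned out 0.12 Å too long, which counts as a hit.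

How far have the bonds come by then? The charges are IAO charges and the bond orders are of Wiberg's kind, in the IAO basis, at B3LYP-D3(BJ)/def2-SVP. The forming and breaking bonds stand at a bond order of 0.26 for C2-C5 at the transition state and a bond order of 0.51 for O7-C3. Around the ring the calculation also has a bond order of 1.29 for C4-O7 and a bond order of 1.28 for C3-C8. Further round come a bond order of 1.50 for C2-C4 and a bond order of 1.59 for C8-C5.

In terms of progress, C2-C5 stands at 26% of its change in bond order, and O7-C3 stands at 44% of its change in bond order. At the transition state, C2-C5 is less advanced than O7-C3. On average the two forming and breaking bonds stand at 35% of their change in bond order at the transition state, and the calculation pairs this with a synchronicity of 0.75 at the transition state. The blind forecast that the transition state would be central does not hold: this is an early transition state.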